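`COC/[CH:6]=[CH:9]\[CH2:7][N:3]=[N+:5]=[N-:1]`

On the left of the board, the azide group sits on a methylene carbon, C7, through N3. C7 stands next to a double bond, and the other end of that double bond, C6, carries a methoxymethyl group: `COC/[CH:6]=[CH:9]\[CH2:7][N:3]=[N+:5]=[N-:1]>>COC[C@H:6]([CH:9]=[CH2:7])[N:1]=[N+:5]=[N-:3]`.

Let us read across the arrow. The terminal nitrogen N1 of the azide group ends up on C6, the carbon with the methoxymethyl group, so N1-C6 forms. On the other side of the same azide group, N3-C7 breaks. Between these two carbons stands C9, the carbon that carries no new group: C7-C9 rises to a double bond and C9-C6 drops to a single bond. On the right, C6 holds the azide group, the methoxymethyl group and a vinyl group.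

The step drawn here, read from left to right, is a [3,3]-sigmatropic shift of an allylic azide (Winstein rearrangement).

We have the saddle point and the minima on both sides optimised at B3LYP-D3(BJ)/def2-SVP, and every other level here is a single point on those geometries. So we have three questions for the board. How high is the saddle point at the geometry's own level? What does each of the other levels give? And how large is each shift against the geometry's own level?

One convention before the numbers: unless something else is named, an energy here is an electronic energy at B3LYP-D3(BJ)/def2-SVP in the gas phase and a barrier is counted from the reactant at its lowest located minimum. For this azide the calculation has a 26.4 kcal/mol barrier in electronic energy above the reactant at its lowest located minimum at B3LYP-D3(BJ)/def2-SVP in the gas phase.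

We keep the functional of the geometry and take a new basis set for the single point, and there we read a 23.1 kcal/mol barrier in electronic energy above the reactant at its lowest located minimum at B3LYP-D3(BJ)/def2-TZVP//B3LYP-D3(BJ)/def2-SVP in the gas phase. A second functional on that basis set brings a 25.6 kcal/mol barrier in electronic energy above the reactant at its lowest located minimum at PBE0-D3(BJ)/def2-TZVP//B3LYP-D3(BJ)/def2-SVP in the gas phase. A third, again on that basis set, brings a 27.2 kcal/mol barrier in electronic energy above the reactant at its lowest located minimum at ωB97M-V/def2-TZVP//B3LYP-D3(BJ)/def2-SVP in the gas phase. A fourth functional we take on two basis sets, starting with the basis set of the geometry, which gives a 32.1 kcal/mol barrier in electronic energy above the reactant at its lowest located minimum at ωB97X-D/def2-SVP//B3LYP-D3(BJ)/def2-SVP in the gas phase. On the basis set of the other single points it gives a 28.7 kcal/mol barrier in electronic energy above the reactant at its lowest located minimum at ωB97X-D/def2-TZVP//B3LYP-D3(BJ)/def2-SVP in the gas phase.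

Now the two ends of the step, in the same order of levels. The geometry's own level has a reaction energy that comes to 0.2 kcal/mol in electronic energy between the reactant and the product, each at its lowest located minimum at B3LYP-D3(BJ)/def2-SVP in the gas phase. Our new basis set brings a reaction energy that comes to -0.6 kcal/mol in electronic energy between the reactant and the product, each at its lowest located minimum at B3LYP-D3(BJ)/def2-TZVP//B3LYP-D3(BJ)/def2-SVP in the gas phase. The second functional brings a reaction energy that comes to -0.6 kcal/mol in electronic energy between the reactant and the product, each at its lowest located minimum at PBE0-D3(BJ)/def2-TZVP//B3LYP-D3(BJ)/def2-SVP in the gas phase. The third has a reaction energy that comes to -1.3 kcal/mol in electronic energy between the reactant and the product, each at its lowest located minimum at ωB97M-V/def2-TZVP//B3LYP-D3(BJ)/def2-SVP in the gas phase. The fourth has a reaction energy that comes to -0.1 kcal/mol in electronic energy between the reactant and the product, each at its lowest located minimum at ωB97X-D/def2-SVP//B3LYP-D3(BJ)/def2-SVP in the gas phase on the one basis set and, in a sentence of its own, a reaction energy that comes to -0.8 kcal/mol in electronic energy between the reactant and the product, each at its lowest located minimum at ωB97X-D/def2-TZVP//B3LYP-D3(BJ)/def2-SVP in the gas phase on the other.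

Back to the saddle point, and to the shifts, level by level. Take the basis set alone: going from B3LYP-D3(BJ)/def2-SVP to B3LYP-D3(BJ)/def2-TZVP//B3LYP-D3(BJ)/def2-SVP, in electronic energy in the gas phase, lowers the barrier, counted from the reactant at its lowest located minimum, by 3.3 kcal/mol. For the second functional, going from B3LYP-D3(BJ)/def2-SVP to PBE0-D3(BJ)/def2-TZVP//B3LYP-D3(BJ)/def2-SVP, in electronic energy in the gas phase, moves the barrier, counted from the reactant at its lowest located minimum, by 0.8 kcal/mol: the two values count as about the same. For the third, going from B3LYP-D3(BJ)/def2-SVP to ωB97M-V/def2-TZVP//B3LYP-D3(BJ)/def2-SVP, in electronic energy in the gas phase, moves the barrier, counted from the reactant at its lowest located minimum, by 0.8 kcal/mol: the two values count as about the same. With the fourth, going from B3LYP-D3(BJ)/def2-SVP to ωB97X-D/def2-SVP//B3LYP-D3(BJ)/def2-SVP, in electronic energy in the gas phase, raises the barrier, counted from the reactant at its lowest located minimum, by 5.7 kcal/mol. And for our last line on the board, going from B3LYP-D3(BJ)/def2-SVP to ωB97X-D/def2-TZVP//B3LYP-D3(BJ)/def2-SVP, in electronic energy in the gas phase, raises the barrier, counted from the reactant at its lowest located minimum, by 2.3 kcal/mol.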